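Question: how high a barrier does its class of reactions assign to the rearrangement `C=[C:7](C[N:9]=[C:3](C)C)[OH:4]>>C=[C:7]1C[N:9]1[C:3](C)(C)[OH:4]` before the case itself is treated, and how does that number stand against the calculation?

Start with the drawings. The reactant `C=[C:7]([OH:4])C[N:9]=[C:3](C)C` is one open chain. C7 carries a terminal methylene group, the hydroxyl oxygen O4 and a methylene link that leads to N9. N9 is drawn with a double bond to C3, and C3 bears two methyl groups. The product `C=[C:7]1C[N:9]1[C:3](C)(C)[OH:4]` contains a three-membered ring made of C7, the methylene link and N9. The hydroxyl group now stands on C3. Reading the one drawing against the other, C7-N9 forms and C3-O4 forms, while C7-O4 breaks. C3-N9 drops to a single bond. The four reacting atoms C7, N9, C3 and O4 make up a ring of four atoms at the transition state, and the hydroxyl group travels across it from C7 to C3.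

What kind of reaction is this, and over which reactions can its numbers be counted?

The members of the class share this much: C7-N9 and C3-O4 form, C7-O4 breaks, and C3-N9 changes its bond order, from one reactant molecule, in the RGD1 data set, computed anew at B3LYP-D3(BJ)/def2-SVP. Nothing else is shared by rule. The numbers of the class are counted over 47 of the reactions of this class from the RGD1 data set that we have computed anew, each with a path of our own that joins its two ends.

An energy is now needed, and the convention comes with it: barriers are counted from the minimum at the reactant end of the path; unless something else is named they are given in electronic energy, in the gas phase, at ωB97M-V/def2-TZVP//B3LYP-D3(BJ)/def2-SVP.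

How close does such a card come when it is tried on its own members? The test yields a mean absolute error of 12.3 kcal/mol for the card's own estimate of the barrier in electronic energy (the median of the other members), each member left out in turn. On the same test, for 2% of the members the left-out estimate lies within two kcal/mol of the calculated barrier.

What does the card offer as its anchor? The count over these reactions has a median barrier of the class of 63.2 kcal/mol in electronic energy above the minimum at the reactant end of the path. Beside it stands a 10th-percentile barrier of the class of 49.1 kcal/mol.

What follows for the present case? Here the class card's estimate of 62.8 kcal/mol for the barrier in electronic energy above the minimum at the reactant end of the path at ωB97M-V/def2-TZVP//B3LYP-D3(BJ)/def2-SVP in the gas phase, made without this reaction, came out 25.1 kcal/mol too low.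

The direct treatment of this reaction finds a barrier of 87.9 kcal/mol in electronic energy above the minimum at the reactant end of the path at ωB97M-V/def2-TZVP//B3LYP-D3(BJ)/def2-SVP in the gas phase. For the two ends of the path it has a reaction energy of 25.0 kcal/mol in electronic energy between the minima at the two ends of the path at ωB97M-V/def2-TZVP//B3LYP-D3(BJ)/def2-SVP in the gas phase. As to where the saddle point lies along the path, this is a late transition state.

The lengths remain. Where do the breaking and forming bonds stand across the class? The count has a median C7-O4 length of 2.18 Å at the transition states of the class and a 90th-percentile C7-O4 length of 2.28 Å. For the new bond to oxygen it has a 10th-percentile C3-O4 length of 1.59 Å.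

How do the estimated lengths for this reaction stand against its own saddle point? For the ring-closing bond, the class card's estimate of 2.21 Å for C7-N9 at the transition state, made without this reaction, came out 0.29 Å too long. For the new bond to oxygen, the class card's estimate of 1.72 Å for C3-O4 at the transition state, made without this reaction, came out 0.17 Å too long. For the bond that breaks, the class card's estimate of 2.18 Å for C7-O4 at the transition state, made without this reaction, came out 0.35 Å too long. The optimised saddle point itself has 1.92 Å for C7-N9 and 1.55 Å for C3-O4 and 1.83 Å for C7-O4 at the transition state.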